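The forecaster pictured a three-atom unit closing onto a triple bond: `CC[N+:6](=[CH2:1])[O-:9].CCOC[C:8]#[CH:4]>>CCOC[C:8]1=[CH:4][O:9][N:6](CC)[CH2:1]1`. As drawn, from left to right, this step is a 1,3-dipolar cycloaddition of a nitrone to an alkyne. Partner A is `[CH2:1]=[N+:6]([O-:9])CC`, which bears C1, N6 and O9, and partner B is `[CH:4]#[C:8]COCC`, which bears C4 and C8.

What can be read off the drawing with certainty? C1 is a bare methylene end on N6. N6 carries an ethyl group and a formal positive charge, and O9 carries the formal negative charge. C8 is the internal alkyne carbon and bears the ethoxymethyl group, while C4 is the terminal carbon. Two bonds form, C1-C8 and O9-C4. C1-N6 drops to a single bond and C8-C4 drops to a double bond. The product holds a five-membered ring.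

What could be asked of these structures with no number at hand? The forecaster judged the placement of the substituted carbon C8 beside C1 to be the costlier of the two possible ring closures. The forecaster argued that the ether-bearing group would polarise the triple bond only weakly. It reasoned that the carbon-carbon contact would then be the stronger interaction and the more advanced of the two. The carbon-oxygen contact should trail slightly. The forecaster expected the saddle point to sit midway along the path. The forecaster concluded that the barrier above the weakly bound complex should carry the cost of this channel.

What has to be known first? The two distances. The optimised structure has C1-C8 measuring 2.19 Å at the transition state. The forecast of 2.18 Å for C1-C8 was 0.01 Å too short, which counts as a hit. Next in the same structure stands O9-C4 measuring 2.12 Å. The forecast of 2.30 Å for O9-C4 was 0.18 Å too long. What are these contacts to be measured against? The finished ring offers C1-C8 measuring 1.51 Å at the product end of the path and O9-C4 measuring 1.36 Å.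

A distance alone leaves open how much bonding has happened, so a second measure is needed. Here, by bond order is meant the Wiberg bond order in the IAO basis, by charge the IAO charge, at B3LYP-D3(BJ)/def2-SVP. In the calculation the new contacts carry a C1-C8 bond order of 0.33 at the transition state and an O9-C4 bond order of 0.32. The bonds already present stand at a C1-N6 bond order of 1.41, a C8-C4 bond order of 2.49 and an N6-O9 bond order of 1.23. How far have the new bonds come? The two forming bonds have made 31% of their change in bond order on average. C1-C8 and O9-C4 are about equally far along at the transition state. The blind forecast that the transition state would be central does not hold: the saddle point is early.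

Has charge shifted on the way to that point? For the oxygen end, the calculation pairs O9 with a charge of -0.52 e at the reactant end of the path with O9 with a charge of -0.43 e at the transition state. On the alkyne side it pairs C8 with a charge of -0.07 e at the reactant end of the path with C8 with a charge of -0.12 e at the transition state. Does anything interrupt the path? The path has a single stage.

What does all this cost? The terms of any energy have to be fixed at this point: unless the sentence names something else, read every energy as electronic energy at ωB97M-V/def2-TZVP on geometries from B3LYP-D3(BJ)/def2-SVP in the gas phase and every barrier as measured from the complex of the two partners. Each partner has to change shape to reach the saddle point, and the electronic distortion energy of partner A at B3LYP-D3(BJ)/def2-SVP in the gas phase, 13.7 kcal/mol, is larger than that of partner B, 9.8 kcal/mol. Against that cost stands an electronic interaction energy of -16.9 kcal/mol between the two distorted partners at the transition state at B3LYP-D3(BJ)/def2-SVP in the gas phase. How do the frontier orbitals of the two partners face each other? The gap from the HOMO of partner A to the LUMO of partner B at B3LYP-D3(BJ)/def2-SVP, 6.6 eV, and the gap from the HOMO of partner B to the LUMO of partner A at B3LYP-D3(BJ)/def2-SVP, 6.7 eV, are about the same. What does the closed ring pay back? Between the two ends lies a -45.8 kcal/mol reaction energy in electronic energy between the minima at the two ends of the path at ωB97M-V/def2-TZVP//B3LYP-D3(BJ)/def2-SVP in the gas phase.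

That leaves the height of the saddle point itself, and a careful reader will ask how much that height depends on the method. Level after level on the same structures (the saddle point and the minima on both sides, from B3LYP-D3(BJ)/def2-SVP), the barrier in electronic energy above the complex of the two partners in the gas phase reads 14.0 kcal/mol at B3LYP-D3(BJ)/def2-SVP, 13.6 kcal/mol at B3LYP-D3(BJ)/6-31G(d), 18.2 kcal/mol at M06-2X/def2-TZVP, 18.8 kcal/mol at ωB97X-D/def2-TZVP and 17.2 kcal/mol at ωB97M-V/def2-TZVP. The blind forecast of 20.0 kcal/mol for the barrier in electronic energy above the complex of the two partners at ωB97M-V/def2-TZVP//B3LYP-D3(BJ)/def2-SVP in the gas phase was 2.8 kcal/mol too high.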